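The drawn reaction places a cyanomethyl group, an ethoxy group and a hydrogen atom on the atoms that react: `N#CC[N:8]=[N+:1]=[N-:3].CCO[C:4]#[CH:5]>>CCO[c:4]1[n:3][n:1][n:8](CC#N)[cH:5]1`. The step drawn here, read from left to right, is a 1,3-dipolar cycloaddition of an azide to an alkyne.

One reactant is cyanomethyl azide, a chain of three nitrogen atoms, N8, N1 and N3, with N1 in the middle bearing a formal positive charge and N3 at the end bearing a formal negative charge. N8 carries the one substituent of the azide, a methylene group joined to a cyano group. The cyano group stands one carbon away from N8, and it is drawn unchanged on both sides of the arrow. N3 carries no substituent. The other reactant is ethoxyacetylene, an alkyne with a triple bond between C4 and C5. C4 carries the oxygen atom of the ethoxy group, and C5 carries a hydrogen atom. The two ends of the azide chain thus meet the two carbons of the alkyne in a definite pairing: N8 with the hydrogen-bearing carbon, N3 with the oxygen-bearing carbon. Two bonds form, N8-C5 and N3-C4. C5-C4, a triple bond in the alkyne, drops to a double bond when the product is drawn with localised bonds. The product holds a new five-membered ring of three nitrogen atoms and two carbon atoms. On this ring, C4 bears the ethoxy group, C5 bears its hydrogen atom and N8 bears the cyanomethyl group.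

Barriers from the separated molecules, in electronic energy, in the gas phase, on geometries optimised at B3LYP-D3(BJ)/def2-SVP. This step's barrier reads 14.3 kcal/mol at B3LYP-D3(BJ)/def2-SVP and 20.9 kcal/mol at ωB97M-V/def2-TZVP, a move by +6.6 kcal/mol. The 131 steps of its class computed alike show +5.8 kcal/mol in the median for that change, eight of ten between +5.1 kcal/mol and +6.7 kcal/mol: this step lies inside that span. In eight of ten or more of these steps the class's median, added to the barrier at B3LYP-D3(BJ)/def2-SVP, gave the barrier at ωB97M-V/def2-TZVP to within 0.9 kcal/mol: on a next step of the class computed alike allow for that much. This step's own sum, 20.1 kcal/mol, misses its barrier at ωB97M-V/def2-TZVP by 0.8 kcal/mol: within the allowance; with nothing added the two barriers lie 6.6 kcal/mol apart; this step is one of the 131 steps counted.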